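One bond to make and one to break, in `C[Si:5](C)(C)[C:4](C1CCC1)=[O:8]>>C[Si:5](C)(C)[O:8][C:4]C1CCC1`: Si5-O8 forms and Si5-C4 breaks, as the silicon with its three methyl groups shifts from carbon to oxygen across the carbonyl. The drawing is plain to read for anyone who plans syntheses: one molecule goes in, one molecule comes out, the same atoms, and no reagent stands on the arrow. The starting molecule is a ketone with silicon on one side of the carbonyl. C4 carries the double bond to O8, the silicon atom Si5, and a cyclobutyl group, a ring of four carbons joined to C4 through one ring carbon. O8 bears nothing but its bond to C4. In the same step C4-O8 drops to a single bond. In the product O8 is an ether-type oxygen between silicon and carbon, and C4 is left with two neighbours, O8 and the ring carbon, and no hydrogen. A neutral carbon drawn with two neighbours like that is a carbene.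

We have computed 48 reactions of this reaction's class ourselves and counted them into a card (a summary in numbers, counted over reactions of one class); as drawn, each of them is a 1,2-shift of silicon from carbon to oxygen in an acylsilane; without exception they start from an acylsilane with three hydrogens or three methyl groups on silicon, or an acetylsilane with two hydrogens and a carbon group on silicon. A barrier counts from the minimum at the reactant end of the path; all energies are electronic, at ωB97M-V/def2-TZVP//B3LYP-D3(BJ)/def2-SVP in the gas phase. The barriers on the card centre on a median of 29.3 kcal/mol and, for eight of ten, stay between 27.7 kcal/mol and 30.5 kcal/mol. Tried on its own members, each left out in turn, the median of the others misses the calculated barrier by 0.9 kcal/mol on the mean; 85% of these estimates lie within two kcal/mol. For this reaction the estimate, the median of the other members, is 29.3 kcal/mol. Calculated, this reaction's barrier is 30.0 kcal/mol. Of the card's barriers eight in ten fill a range, and this one lies inside it. The estimate came out 0.7 kcal/mol too low, a miss smaller than the card's mean error of 0.9 kcal/mol. At the saddle point, the card has Si5-O8 between 1.81 Å and 1.89 Å in eight of ten reactions and estimates 1.84 Å; calculated: 1.87 Å; the card has Si5-C4 between 2.04 Å and 2.09 Å in eight of ten reactions and estimates 2.06 Å; calculated: 2.06 Å.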